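Let us put the step on the board: `C[Se:7]c1cc(F)cc(F)c1.C[C:6](=[O:4])[O:3][OH:9]>>C[Se@@:7](c1cc(F)cc(F)c1)=[O:9].C[C:6]([OH:4])=[O:3]`. Se7 carries a methyl group and a phenyl ring with two fluorine atoms on it. In the partner, O9 bears H9 and is bonded to O3, and O3 is bonded to C6, which also carries a methyl group and the double bond to O4.

The step drawn here, read from left to right, is an oxidation of a selenide to the selenoxide by a peracid.

Reading across the arrow, two bonds form, Se7-O9 and H9-O4, and two break, O9-H9 and O9-O3. C6-O4 drops to a single bond, and O3-C6 rises to a double bond.

Now, how high is the saddle point of this step? Height in which kind of energy, and counted from which starting point? Let us fix a convention: energies are given in electronic energy at ωB97M-V/def2-TZVP//B3LYP-D3(BJ)/def2-SVP in the gas phase, unless something else is named, and a barrier is counted from the separated molecules. On that footing the calculation gives a 15.4 kcal/mol barrier above the separated molecules, in electronic energy at ωB97M-V/def2-TZVP//B3LYP-D3(BJ)/def2-SVP in the gas phase.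

We walk through the kinds of energy, one at a time. The first stop is a 14.8 kcal/mol barrier above the separated molecules, in electronic energy with zero-point energy at ωB97M-V/def2-TZVP//B3LYP-D3(BJ)/def2-SVP in the gas phase. Next comes a 15.1 kcal/mol barrier above the separated molecules, in enthalpy at ωB97M-V/def2-TZVP//B3LYP-D3(BJ)/def2-SVP in the gas phase. Then we reach a 25.7 kcal/mol barrier above the separated molecules, in free energy (harmonic, 1 atm) at ωB97M-V/def2-TZVP//B3LYP-D3(BJ)/def2-SVP in the gas phase.

What about the soft vibrations? In the treatment after Grimme, the entropy of each vibration lies between that of a harmonic oscillator and that of a free rotor, closer to the rotor the softer the vibration, while zero-point energy and enthalpy stay harmonic. With it the step carries a 27.4 kcal/mol barrier above the separated molecules, in free energy (low modes after Grimme, 1 atm) at ωB97M-V/def2-TZVP//B3LYP-D3(BJ)/def2-SVP in the gas phase.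

The standard state is the remaining change of kind. The harmonic treatment now gives a 23.8 kcal/mol barrier above the separated molecules, in free energy (harmonic, 1 M) at ωB97M-V/def2-TZVP//B3LYP-D3(BJ)/def2-SVP in the gas phase. The treatment after Grimme gives a 25.5 kcal/mol barrier above the separated molecules, in free energy (low modes after Grimme, 1 M) at ωB97M-V/def2-TZVP//B3LYP-D3(BJ)/def2-SVP in the gas phase.

So far every count begins at the separated molecules. The two partners also form a complex, and that minimum at the reactant end of the path is a starting point of its own. Counted from there, the calculation has a 22.4 kcal/mol barrier above the complex of the two partners, in electronic energy at ωB97M-V/def2-TZVP//B3LYP-D3(BJ)/def2-SVP in the gas phase. The same starting point gives a 20.8 kcal/mol barrier above the complex of the two partners, in free energy (low modes after Grimme, 1 atm) at ωB97M-V/def2-TZVP//B3LYP-D3(BJ)/def2-SVP in the gas phase.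

How far apart do the two zeros lie? Counted from the complex of the two partners the barrier in electronic energy at B3LYP-D3(BJ)/def2-SVP in the gas phase is 10.7 kcal/mol higher than counted from the separated molecules. One caution: in a basis of this size each partner borrows the other's basis functions once the two are close, which lowers the complex and the transition state by a few kcal/mol against the separated molecules (basis-set superposition).

Where does the step lead? The step shows a reaction energy of -33.5 kcal/mol between the minima at the two ends of the path, in electronic energy at B3LYP-D3(BJ)/def2-SVP in the gas phase. The path has a reaction energy of -36.9 kcal/mol between the minima at the two ends of the path, in electronic energy at ωB97M-V/def2-TZVP//B3LYP-D3(BJ)/def2-SVP in the gas phase.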